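The diene `[CH2:6]=[CH:2][C:9](=[CH2:1])CC` carries an ethyl group on C9, and its two ends, C1 and C6, meet the carbonyl group of an aldehyde. With the acetoxymethyl aldehyde `CC(=O)OCC=O` the step is drawn as `CC[C:9]([CH:2]=[CH2:6])=[CH2:1].CC(=O)OC[CH:3]=[O:4]>>CC[C:9]1=[CH:2][CH2:6][O:4][C@@H:3](COC(C)=O)[CH2:1]1`, and the 2-chlorophenyl aldehyde `[O:4]=[CH:3]c1ccccc1Cl` enters in the same way. C1-C3 and C6-O4 form, C3-O4, C1-C9 and C2-C6 drop to single bonds, and C9-C2 rises to a double bond, so a ring of six atoms closes. The group that varies stands on C3, an atom that takes on a new bond: an acetoxymethyl group in one member, a 2-chlorophenyl group in the other.

The forecaster reasoned that the 2-chlorophenyl member would sacrifice the conjugation between ring and carbonyl group. The forecaster judged the ortho chlorine a further burden on that member. The forecaster reasoned that the ester oxygen of the acetoxymethyl member would withdraw electron density inductively from C3. The forecaster concluded that the acetoxymethyl member would have the lower barrier by some margin.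

Now the energies. Unless something else is named, an energy here is an electronic energy at ωB97M-V/def2-TZVP on geometries from B3LYP-D3(BJ)/def2-SVP in the gas phase and a barrier is counted from the separated molecules. The blind forecast that the acetoxymethyl member would have the lower barrier does not hold: the barrier in electronic energy above the separated molecules at ωB97M-V/def2-TZVP//B3LYP-D3(BJ)/def2-SVP in the gas phase for the 2-chlorophenyl member, 20.6 kcal/mol, is lower than that for the acetoxymethyl member, 22.2 kcal/mol. The blind forecast of 1.5 kcal/mol for the gap by which the acetoxymethyl member would lie below the other, both barriers taken in electronic energy above the separated molecules at ωB97M-V/def2-TZVP//B3LYP-D3(BJ)/def2-SVP in the gas phase, came out 3.1 kcal/mol too large. The two aldehydes differ in the group on C3 alone. The barrier in electronic energy above the separated molecules at ωB97M-V/def2-TZVP//B3LYP-D3(BJ)/def2-SVP in the gas phase of the acetoxymethyl member lies 1.6 kcal/mol above that of the 2-chlorophenyl member.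

The new bond that reaches the substituted carbon is C1-C3. C1-C3 at the transition state of the 2-chlorophenyl member, 2.08 Å, is longer than that bond at the transition state of the acetoxymethyl member, 2.03 Å. For the progress of each bond, bond orders are Wiberg bond orders in the IAO basis, at B3LYP-D3(BJ)/def2-SVP. The share of its change in bond order that C1-C3 has made at the transition state of the 2-chlorophenyl member, 46%, and that at the transition state of the acetoxymethyl member, 47%, are about the same. The other new bond, C6-O4, joins the remaining end of the diene to the carbonyl oxygen. C6-O4 at the transition state of the 2-chlorophenyl member, 1.99 Å, is shorter than that bond at the transition state of the acetoxymethyl member, 2.08 Å, and the share of its change in bond order that C6-O4 has made at the transition state of the 2-chlorophenyl member, 41%, is larger than that at the transition state of the acetoxymethyl member, 33%. Along the path, the transition state is central in both members.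

Both steps end in a ring that holds O4, drawn as `CCC1=CCO[C@@H](COC(C)=O)C1` for the acetoxymethyl member and `CCC1=CCO[C@H](c2ccccc2Cl)C1` for the 2-chlorophenyl member. The reaction energy in electronic energy between the separate, relaxed molecules of the two sides at ωB97M-V/def2-TZVP//B3LYP-D3(BJ)/def2-SVP in the gas phase for the 2-chlorophenyl member, -27.8 kcal/mol, is higher than that for the acetoxymethyl member, -29.0 kcal/mol.

And the C6-O4 distance at the transition state, does it go along with the barrier here?

In this pair the lower barrier in electronic energy above the separated molecules at ωB97M-V/def2-TZVP//B3LYP-D3(BJ)/def2-SVP in the gas phase goes with the shorter C6-O4 distance at the transition state.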